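`C[C:5](/[CH:7]=[CH:9]\N)=[C:2](\C)N`

Student: What does it do to the barrier of this ring closure if the amino group on C9 is swapped for a hydroxy group?

Tutor: Begin with what the drawings show. The amino member is `C[C:5](/[CH:7]=[CH:9]\N)=[C:2](\C)N>>C[C:5]1=[CH:7][C@@H:9](N)[C@:2]1(C)N`, and the hydroxy member is `C[C:5](/[CH:7]=[CH:9]\O)=[C:2](\C)N>>C[C:5]1=[CH:7][CH:9](O)[C:2]1(C)N`. The four reacting carbons form a chain, C2 to C5 to C7 to C9. C2 carries a methyl group and an amino group, C5 carries a methyl group, C7 carries only hydrogen. C9 carries the group that varies. Between reactant and product C2-C9 forms, and a ring of four atoms results. C2-C5 drops to a single bond, C5-C7 rises to a double bond, and C7-C9 drops to a single bond. The varied group therefore sits directly on an atom that takes on a new bond.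

Somebody who saw only the structures made a forecast. The forecaster reasoned that the group on C9 conjugates with the diene in the reactant, and that an amino group should stabilise the reactant more than a hydroxy group would. The forecaster thought that this conjugation would be given up as C9 becomes pyramidal, and that the loss should cost the amino member more. The forecaster argued that the hydroxy hydrogen could turn toward the nitrogen on C2, and it reasoned that the hydroxy group would take less room at the new bond. The forecaster expected a graded difference, since it judged the core ring closure to be identical.

Now the energies need a convention: unless something else is named, an energy here is an electronic energy at B3LYP-D3/TZVP in the gas phase, and a barrier is counted from the reactant as the data set optimised it on its own. The energies are the RGD1 data set's own, at B3LYP-D3/TZVP; the set assigned each saddle point to its reaction with a trained classifier and reports no path followed from any of them at a DFT level; bond orders and charges are ours, at B3LYP-D3(BJ)/def2-SVP on the data set's geometries. On which member it is: the blind forecast that the hydroxy member would have the lower barrier holds: the barrier in electronic energy at B3LYP-D3/TZVP in the gas phase (above the reactant as the data set optimised it on its own) for the amino member, 62.0 kcal/mol, is higher than that for the hydroxy member, 56.4 kcal/mol. The calculation gives the difference directly: the barrier in electronic energy at B3LYP-D3/TZVP in the gas phase (above the reactant as the data set optimised it on its own) of the hydroxy member lies 5.6 kcal/mol below that of the amino member. On the size of that gap: the blind forecast of 3.0 kcal/mol for the gap by which the hydroxy member would lie below the other, both barriers taken in electronic energy at B3LYP-D3/TZVP in the gas phase (above the reactant as the data set optimised it on its own), came out 2.6 kcal/mol too small.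

Next, set the two saddle points side by side. The bond to ask about is C2-C9, with the varied group on one of its atoms. The calculation gives a C2-C9 distance of 2.29 Å at the transition state of the amino member and a C2-C9 distance of 2.32 Å at the transition state of the hydroxy member. For how far that bond has changed, one convention: bond orders are Wiberg bond orders in the IAO basis, at B3LYP-D3(BJ)/def2-SVP on the data set's geometries. On that scale, the share of its change in bond order that C2-C9 has made at the transition state of the amino member, 46%, and that at the transition state of the hydroxy member, 43%, are about the same. On the place of the saddle point between the two sides, the transition state is central in both members. What remains is the product side, where the calculation finds that the reaction energy in electronic energy at B3LYP-D3/TZVP in the gas phase (between the molecules of the two sides, each as the data set optimised it on its own) for the hydroxy member, 15.5 kcal/mol, is lower than that for the amino member, 21.9 kcal/mol.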